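Notes to self on the nitrile sulfide pair. In `c1ccc([C:3]#[N+:8][S-:5])cc1` a phenyl ring sits directly on C3, which is a reacting atom. In `COC(=O)C[C:3]#[N+:8][S-:5]` C3 carries a (methoxycarbonyl)methyl group instead, with a methylene between C3 and the ester group. The partner in both is `N#CC[CH:9]=[CH2:6]`, where C9 is the internal alkene carbon and C6 the terminal one. The phenyl member as drawn: `c1ccc([C:3]#[N+:8][S-:5])cc1.N#CC[CH:9]=[CH2:6]>>N#CC[C@@H:9]1[C:3](c2ccccc2)=[N:8][S:5][CH2:6]1`. C3-C9 forms and S5-C6 forms, and the ring closes through C3, N8, S5, C6 and C9. The group on C3 is the one change.

From the structures one would expect conjugation between the phenyl ring and the dipole to stabilise the reactant. Part of that stabilisation should be lost as C3 rehybridises on the way up. The forecaster reasoned that the aryl group also makes the dipole costlier to bend. The methylene in the other member should insulate the ester group, and there should be no conjugation to lose. The forecaster thought that this dipole would be less stabilised and easier to distort. The forecaster concluded that the (methoxycarbonyl)methyl member would have the lower barrier, and it guessed a size for the gap.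

Energies are given in electronic energy at ωB97M-V/def2-TZVP//B3LYP-D3(BJ)/def2-SVP in the gas phase and a barrier is counted from the separated molecules, unless something else is named. The blind forecast that the (methoxycarbonyl)methyl member would have the lower barrier holds: the barrier in electronic energy above the separated molecules at ωB97M-V/def2-TZVP//B3LYP-D3(BJ)/def2-SVP in the gas phase for the (methoxycarbonyl)methyl member, 7.4 kcal/mol, is lower than that for the phenyl member, 9.3 kcal/mol. As for the size, the blind forecast of 2.0 kcal/mol for the gap by which the (methoxycarbonyl)methyl member would lie below the other, both barriers taken in electronic energy above the separated molecules at ωB97M-V/def2-TZVP//B3LYP-D3(BJ)/def2-SVP in the gas phase, came out 0.1 kcal/mol too large, which counts as a hit. Set side by side, the barrier in electronic energy above the separated molecules at ωB97M-V/def2-TZVP//B3LYP-D3(BJ)/def2-SVP in the gas phase of the (methoxycarbonyl)methyl member lies 1.9 kcal/mol below that of the phenyl member.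

Next, the two transition states. The group stands on C3. The bond to ask about is C3-C9, then S5-C6. The bond orders are of Wiberg's kind, in the IAO basis, at B3LYP-D3(BJ)/def2-SVP. The two members are about the same in the mean share of their change in bond order that the two forming bonds have made, the share of its change in bond order that C3-C9 has made, the share of its change in bond order that S5-C6 has made and the synchronicity, all at the transition state. Within each member, at the transition state of the phenyl member, S5-C6 and C3-C9 are about equally far along, and at the transition state of the (methoxycarbonyl)methyl member, S5-C6 and C3-C9 are about equally far along. On the position along the path, the transition state is early in both members.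

As for where the step ends, the reaction energy in electronic energy between the separate, relaxed molecules of the two sides at ωB97M-V/def2-TZVP//B3LYP-D3(BJ)/def2-SVP in the gas phase for the phenyl member, -52.1 kcal/mol, is higher than that for the (methoxycarbonyl)methyl member, -55.2 kcal/mol.

Finally, from the geometry level, the barrier in electronic energy above the separated molecules at B3LYP-D3(BJ)/def2-SVP in the gas phase for the (methoxycarbonyl)methyl member, 1.2 kcal/mol, is lower than that for the phenyl member, 5.0 kcal/mol.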